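`F[C:3]([CH:2]=[CH2:4])=[CH2:9].O=C[C:5](F)=[CH2:6]`

Start with the ring of six reacting atoms at the transition state: C2, C3, C4, C5, C6 and C9. Where do those atoms come from? From the two molecules on the left of this reaction: `F[C:3]([CH:2]=[CH2:4])=[CH2:9].O=C[C:5](F)=[CH2:6]>>O=C[C@@:5]1(F)[CH2:4][CH:2]=[C:3](F)[CH2:9][CH2:6]1`. As drawn, from left to right, this step is a Diels-Alder reaction.

What can you read off the drawing? The first molecule carries a fluorine on C3. The second carries a fluorine and a formyl group on C5. New bonds form at C4-C5 and C9-C6. C4-C2, C3-C9 and C5-C6 each drop to a single bond, and C2-C3 rises to a double bond. The transition state is endo, with formyl as the reference group, and s-cis.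

Where was this saddle point found? At B3LYP-D3(BJ)/def2-SVP, in gas phase, where it and the minima on both sides were optimised. Every other level you meet here is a single point on those geometries. So two questions are open. How high is the barrier at each level, and what does each move away from the geometry's own level do to it?

One convention comes first: unless something else is named, an energy here is an electronic energy at B3LYP-D3(BJ)/def2-SVP in the gas phase and a barrier is counted from the separated molecules.

Take the shifts before the barriers, and begin with the other basis set. In electronic energy in the gas phase, the change from B3LYP-D3(BJ)/def2-SVP to B3LYP-D3(BJ)/6-31G(d)//B3LYP-D3(BJ)/def2-SVP moves the barrier, counted from the separated molecules, by 0.6 kcal/mol: the two values count as about the same.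

Now keep that basis set and take the two remaining levels, one functional after the other. For the next one, in electronic energy in the gas phase, the change from B3LYP-D3(BJ)/def2-SVP to B3LYP/6-31G(d)//B3LYP-D3(BJ)/def2-SVP raises the barrier, counted from the separated molecules, by 7.4 kcal/mol. For the last one, in electronic energy in the gas phase, the change from B3LYP-D3(BJ)/def2-SVP to M06-2X/6-31G(d)//B3LYP-D3(BJ)/def2-SVP raises the barrier, counted from the separated molecules, by 3.7 kcal/mol.

What are the barriers themselves? Begin with the geometry's own level, where the calculation gives a barrier of 10.3 kcal/mol in electronic energy above the separated molecules at B3LYP-D3(BJ)/def2-SVP in the gas phase. Then you have a barrier of 9.7 kcal/mol in electronic energy above the separated molecules at B3LYP-D3(BJ)/6-31G(d)//B3LYP-D3(BJ)/def2-SVP in the gas phase. Next comes a barrier of 17.7 kcal/mol in electronic energy above the separated molecules at B3LYP/6-31G(d)//B3LYP-D3(BJ)/def2-SVP in the gas phase. The final single point yields a barrier of 14.0 kcal/mol in electronic energy above the separated molecules at M06-2X/6-31G(d)//B3LYP-D3(BJ)/def2-SVP in the gas phase.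

And what lies between the two sides of the reaction? Go through the levels in the same order. The optimisation level itself supplies a reaction energy that comes to -47.2 kcal/mol in electronic energy between the separate, relaxed molecules of the two sides at B3LYP-D3(BJ)/def2-SVP in the gas phase. After it you find a reaction energy that comes to -47.3 kcal/mol in electronic energy between the separate, relaxed molecules of the two sides at B3LYP-D3(BJ)/6-31G(d)//B3LYP-D3(BJ)/def2-SVP in the gas phase. Then the calculation arrives at a reaction energy that comes to -40.5 kcal/mol in electronic energy between the separate, relaxed molecules of the two sides at B3LYP/6-31G(d)//B3LYP-D3(BJ)/def2-SVP in the gas phase. The list closes with a reaction energy that comes to -53.2 kcal/mol in electronic energy between the separate, relaxed molecules of the two sides at M06-2X/6-31G(d)//B3LYP-D3(BJ)/def2-SVP in the gas phase.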